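`C[C:2]1=[C:6](c2ccccc2)[C@@H:8]2CC[C@H:4]1[C:1]2=[O:3]>>C[C:2]1=[CH:4]CC[CH:8]=[C:6]1c1ccccc1.[C-:1]#[O+:3]`

`C[C:2]1=[C:6](C)[C@@H:8]2CC[C@H:4]1[C:1]2=[O:3]>>C[C:2]1=[CH:4]CC[CH:8]=[C:6]1C.[C-:1]#[O+:3]`

One class holds both reactions shown: taken from left to right as drawn, either one is a cheletropic loss of carbon monoxide from a cyclic ketone to a diene.

The single change between the two structures stands on C6: the phenyl member carries a phenyl group there, the methyl member a methyl group. The left-hand side of each reaction holds one bicyclic ketone. Its bridgehead atoms C8 and C4 are joined by three bridges: the carbonyl carbon C1, the alkene pair C6 and C2, and two methylene carbons. The right-hand side holds two molecules, a diene and carbon monoxide. The ring of the diene has six members. The same bonds change in both members. C8-C1 breaks and C4-C1 breaks, so C1 and O3 stand apart as carbon monoxide. C8-C6 rises to a double bond, C2-C4 rises to a double bond, and C6-C2 drops to a single bond. C1-O3 is a double bond in the ketone and a triple bond in carbon monoxide. No bond on the right-hand side joins two atoms that are unconnected on the left-hand side. The varied group sits directly on C6, an atom whose bonds change. On the left-hand side, C6 is one end of the C6-C2 double bond and stands next to C8, a bridgehead bonded to C1. On the right-hand side, C6 is one end of the C8-C6 double bond and is joined to C2 by a single bond.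

Right-hand side less left-hand side, taken between the separate, relaxed molecules of the two sides: that is either member's reaction energy; structures are not part of the comparison: reactants and products are the gas-phase ones in both media; lower means further towards the negative; at 1.0 kcal/mol or less apart, two reaction energies are too close to call; the reaction energies compared are electronic ones, from the single level B3LYP-D3(BJ)/def2-SVP. The phenyl member's reaction energy in the gas phase amounts to 14.2 kcal/mol, the methyl member's to 12.9 kcal/mol, so that the methyl member lies 1.3 kcal/mol lower. In a conductor-like polarizable continuum model of toluene, 15.5 kcal/mol is computed as the reaction energy of the phenyl member, 14.1 kcal/mol as that of the methyl member, so that the methyl member lies 1.4 kcal/mol lower. The methyl member's reaction energy less the phenyl member's equals the energy of an exchange on paper, in which the methyl member's reaction runs forwards and the phenyl member's backwards. On going from the gas phase to the conductor-like model of toluene the reaction energy of the phenyl member shifts by +1.3 kcal/mol, the one of the methyl member by +1.2 kcal/mol; the difference between the two changes by 0.1 kcal/mol, from -1.3 kcal/mol to -1.4 kcal/mol. For 320 pairs from 264 reactions of the class, the median shift of a reaction energy is 1.3 kcal/mol in size, the median change of a difference 0.2 kcal/mol; eight in ten differences change by 0.4 kcal/mol or less; a lower member can be named in the gas phase in 192 pairs: in the conductor-like model of toluene the same member is lower in 178, the other in none, and the call is too close in 14; this pair is part of that count. If the pair is a new one of this class, the difference in the gas phase is kept as the estimate in the conductor-like model of toluene, with 0.4 kcal/mol either way covering eight cases out of ten; of the 192 ranked pairs the ranking survives in 178; single reaction energies are shifted at least twice as much, 1.3 kcal/mol against 0.2 kcal/mol in the median; the counts compare one setting with the other and give no verdict on the continuum model. Held against that rule, this pair's difference changes by 0.1 kcal/mol, within the rule's 0.4 kcal/mol; the ranking is the same both times: the methyl member lies lower in the gas phase and in the conductor-like model of toluene.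

How often such an estimate holds was counted on some computed cases of the class; for further cases it may hold less often.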